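`CCO[C:7]1=[CH:4][CH:3]=[CH:8][C:9](C)(C)[S:2]1>>CCO[C:7](/[CH:4]=[CH:3]\[CH:8]=[C:9](C)C)=[S:2]`

`C[C:9]1(C)[CH:8]=[CH:3][CH:4]=[C:7]([N+](=O)[O-])[S:2]1>>C[C:9](C)=[CH:8]/[CH:3]=[CH:4]\[C:7]([N+](=O)[O-])=[S:2]`

Taken from left to right as drawn, the one reaction is a six-electron ring opening of a 2H-thiopyran, in which the bond from sulfur to the saturated ring carbon breaks, to an open-chain thiocarbonyl compound with a cis middle double bond and so is the other.

The two structures differ at one place: the group on C7 is ethoxy in the ethoxy member and nitro in the nitro member. On the left-hand side of each reaction stands a six-membered ring of one sulfur atom and five carbon atoms. In that ring S2 is bonded to C7 and to C9, a saturated carbon that carries two methyl groups, and the two ring double bonds are C4-C7 and C8-C3. On the right-hand side the ring is open: each product is a chain with C7 at one end, as the carbon of a thiocarbonyl group, and C9 at the other, with its two methyl groups. The same bonds change in both members. S2-C9 breaks. S2-C7 rises to a double bond, C3-C4 rises to a double bond, and C9-C8 rises to a double bond. C4-C7 drops to a single bond, and C8-C3 drops to a single bond. The changed group stands on C7 on both sides of each reaction. C7 is itself an atom whose bonds change, and on the left-hand side it is bonded to S2, one end of the bond that breaks.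

Only the level changes; the reaction energies stay electronic and in the gas phase; either member's reaction energy is a difference between the reactant and the product, each at its lowest located minimum: right-hand side less left-hand side; reactants and products keep the structures optimised at B3LYP-D3(BJ)/def2-SVP, at whichever level their energy is computed; lower means more negative or less positive, and a lower member is named only where the two differ by more than 1.0 kcal/mol.

At B3LYP-D3(BJ)/def2-SVP the reaction energy of the ethoxy member is -1.3 kcal/mol and that of the nitro member 13.2 kcal/mol; the difference comes to 14.5 kcal/mol, and the lower value belongs to the ethoxy member.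

The ethoxy member has a reaction energy of -0.9 kcal/mol at B3LYP-D3(BJ)/def2-TZVP, the nitro member one of 13.4 kcal/mol: the ethoxy member is lower in reaction energy by 14.3 kcal/mol.

The difference, the nitro member's reaction energy less the ethoxy member's, is what a formal exchange would cost or give: the nitro member's reaction forwards together with the ethoxy member's backwards.

As the level changes, the ethoxy member's reaction energy shifts by +0.4 kcal/mol, the nitro member's by +0.2 kcal/mol; the difference was +14.5 kcal/mol and becomes +14.3 kcal/mol: a change of 0.2 kcal/mol.

From 242 reactions of this class 263 pairs were formed and counted: the median sizes are 0.6 kcal/mol for the shift of a reaction energy and 0.4 kcal/mol for the change of a difference; in eight pairs out of ten the change stays at 0.7 kcal/mol or less; a lower member can be named at B3LYP-D3(BJ)/def2-SVP in 222 pairs: at B3LYP-D3(BJ)/def2-TZVP the same member is lower in 216, the other in none, and the call is too close in 6; this pair was itself counted.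

For one more pair from the class, no correction is applied: the difference at B3LYP-D3(BJ)/def2-SVP is taken over at B3LYP-D3(BJ)/def2-TZVP, and eight times out of ten that misses by 0.7 kcal/mol or less; the ranking is kept in 216 of 222 ranked pairs; the 0.4 kcal/mol of a difference compares with 0.6 kcal/mol for a reaction energy on its own: larger, though not double; whether either level is right in itself, these counts do not say.

For this pair the rule is off by 0.2 kcal/mol, a miss within the 0.7 kcal/mol that covers eight pairs in ten; the ranking is the same both times: the ethoxy member lies lower at B3LYP-D3(BJ)/def2-SVP and at B3LYP-D3(BJ)/def2-TZVP.

How often such an estimate holds was counted on some computed cases of the class; for further cases it may hold less often.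

On the same geometries the more reliable ωB97M-V/def2-TZVP gives reaction energies of +5.5 kcal/mol for the ethoxy member and +20.4 kcal/mol for the nitro member. In electronic energy the step for the ethoxy member is therefore uphill, not downhill.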